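Look at what sits on the reacting atoms before anything else. The diazo compound `C[C:5](C)=[N+:6]=[N-:4]` has two methyl groups on its carbon C5, and its other end is the bare nitrogen N4, with N6 in the middle. The alkene `C[C:3](C)=[CH:7]C1CC1` has two methyl groups on C3, while C7 carries one hydrogen and a cyclopropyl group. Each molecule has one end with two methyl groups on it, and those are the ends to watch.

The two molecules can meet in two ways, and a five-membered ring with a nitrogen-nitrogen double bond comes out of each. One way is `C[C:5](C)=[N+:6]=[N-:4].C[C:3](C)=[CH:7]C1CC1>>C[C:5]1(C)[N:6]=[N:4][C:3](C)(C)[CH:7]1C1CC1`. Here C5-C7 and N4-C3 form, and C3 ends up on nitrogen in `CC1(C)N=NC(C)(C)C1C1CC1`; this is the methyl-bearing carbon at nitrogen path. The other way is `C[C:5](C)=[N+:6]=[N-:4].C[C:3](C)=[CH:7]C1CC1>>C[C:5]1(C)[N:6]=[N:4][C@@H:7](C2CC2)[C:3]1(C)C`. Here C5-C3 and N4-C7 form, and C3 ends up on carbon in `C[C:5]1(C)[N:6]=[N:4][C@@H:7](C2CC2)[C:3]1(C)C`; this is the methyl-bearing carbon at carbon path. That second product has two neighbouring ring carbons with two methyl groups each. In the other product, the ring carbon with the cyclopropyl group stands between the two carbons with methyl groups. On both paths C3-C7 drops to a single bond and C5-N6 drops to a single bond.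

The forecaster reasoned that C5 meeting C3 would press four methyl groups together on neighbouring carbons. It reasoned that C5 meeting C7 would keep the two pairs of methyl groups apart. The forecaster thought that the slender N4 could reach C3. The forecaster judged that the methyl groups would be the main driver. The forecaster expected that the methyl-bearing carbon at nitrogen path would have the lower barrier, and it guessed the gap between the two barriers as well.

Energies are given in electronic energy at ωB97M-V/def2-TZVP//B3LYP-D3(BJ)/def2-SVP in the gas phase and a barrier is counted from the separated molecules, unless something else is named. The blind forecast that the methyl-bearing carbon at nitrogen path would have the lower barrier holds: the barrier in electronic energy above the separated molecules at ωB97M-V/def2-TZVP//B3LYP-D3(BJ)/def2-SVP in the gas phase on the methyl-bearing carbon at carbon path, 17.9 kcal/mol, is higher than that on the methyl-bearing carbon at nitrogen path, 14.8 kcal/mol. The methyl-bearing carbon at nitrogen path is favoured over the methyl-bearing carbon at carbon path, of the paths computed, and the barrier in electronic energy above the separated molecules at ωB97M-V/def2-TZVP//B3LYP-D3(BJ)/def2-SVP in the gas phase of the methyl-bearing carbon at nitrogen path lies 3.1 kcal/mol below that of the methyl-bearing carbon at carbon path. As for the width of that gap, the blind forecast of 5.0 kcal/mol for the gap by which the methyl-bearing carbon at nitrogen path would lie below the other, both barriers taken in electronic energy above the separated molecules at ωB97M-V/def2-TZVP//B3LYP-D3(BJ)/def2-SVP in the gas phase, came out 1.9 kcal/mol too large, which counts as a hit.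

Now the two products. The reaction energy in electronic energy between the separate, relaxed molecules of the two sides at ωB97M-V/def2-TZVP//B3LYP-D3(BJ)/def2-SVP in the gas phase on the methyl-bearing carbon at carbon path, -40.3 kcal/mol, is higher than that on the methyl-bearing carbon at nitrogen path, -43.5 kcal/mol.

What do the two transition states look like? At both of them the reacting atoms form a ring of five atoms. The charges are IAO charges and the bond orders are of Wiberg's kind, in the IAO basis, at B3LYP-D3(BJ)/def2-SVP. The transition state is early in both paths. The two new bonds on each path are the place to look next. C5-C7 has made 33% of its change in bond order at the transition state of the methyl-bearing carbon at nitrogen path, and N4-C3 has made 30% of its change in bond order. At the transition state of the methyl-bearing carbon at nitrogen path, C5-C7 and N4-C3 are about equally far along. Turning to the other pairing, C5-C3 has made 34% of its change in bond order at the transition state of the methyl-bearing carbon at carbon path, and N4-C7 has made 33% of its change in bond order. At the transition state of the methyl-bearing carbon at carbon path, C5-C3 and N4-C7 are about equally far along.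

Charge is the other thing to read off these structures. The two paths are about the same in the charge on C5 and the charge on N4, all at the transition state. The two alkene carbons remain to be looked at. On them the calculation has a charge of 0.02 e on C3 at the transition state of the methyl-bearing carbon at nitrogen path and a charge of -0.17 e on C7. The other pairing puts on those two atoms a charge of -0.01 e on C3 at the transition state of the methyl-bearing carbon at carbon path and a charge of -0.15 e on C7.

The barriers come up one final time: the barrier in electronic energy above the separated molecules at B3LYP-D3(BJ)/def2-SVP in the gas phase on the methyl-bearing carbon at carbon path, 14.7 kcal/mol, is higher than that on the methyl-bearing carbon at nitrogen path, 11.8 kcal/mol.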